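`FC(F)(F)O[C@H:5]1[CH:3]=[CH:4][S:9]1`

A trifluoromethoxy group sits on C5, the ring carbon bonded to sulfur, in the reaction `FC(F)(F)O[C@H:5]1[CH:3]=[CH:4][S:9]1>>FC(F)(F)O/[CH:5]=[CH:3]/[CH:4]=[S:9]`. Besides that group, C5 carries one hydrogen and is joined to S9 and C3. The sulfur atom S9 bears no group of its own. The reactant holds a four-membered ring of three carbons and one sulfur.

What has to change on the way to the open chain? The drawing shows one bond that breaks, S9-C5. S9-C4 rises to a double bond, C3-C5 rises to a double bond, and C4-C3 drops to a single bond. The trifluoromethoxy group stays on C5, and S9 ends as the terminal atom of the chain. As drawn, from left to right, this step is a four-electron ring opening of a 2H-thiete.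

How high is the barrier to this opening? The level is ωB97M-V/def2-TZVP//B3LYP-D3(BJ)/def2-SVP in the gas phase, the energies are given in electronic energy and a barrier is counted from the reactant at its lowest located minimum, unless something else is named. The calculation finds a barrier of 20.6 kcal/mol in electronic energy above the reactant at its lowest located minimum at ωB97M-V/def2-TZVP//B3LYP-D3(BJ)/def2-SVP in the gas phase.

From which point does that count begin? One molecule enters the step as drawn, so no separated partners come into the question. The path itself has a minimum at its reactant end, and that minimum is a starting point of its own. Counted from there, the same saddle point stands at a barrier of 19.3 kcal/mol in electronic energy above the minimum at the reactant end of the path at ωB97M-V/def2-TZVP//B3LYP-D3(BJ)/def2-SVP in the gas phase.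

What happens to the number when the structures stay as they are and the energy method changes? Keeping the structures of the saddle point and of the minima on both sides as B3LYP-D3(BJ)/def2-SVP gave them, the barrier in electronic energy above the reactant at its lowest located minimum in the gas phase is 13.9 kcal/mol at B3LYP-D3(BJ)/def2-SVP, 18.5 kcal/mol at PBE0-D3(BJ)/def2-TZVP, 20.1 kcal/mol at ωB97X-D/def2-TZVP and 20.6 kcal/mol at ωB97M-V/def2-TZVP.

How large is each shift against the level that produced the geometries? In electronic energy in the gas phase, the change from B3LYP-D3(BJ)/def2-SVP to PBE0-D3(BJ)/def2-TZVP//B3LYP-D3(BJ)/def2-SVP raises the barrier, counted from the reactant at its lowest located minimum, by 4.6 kcal/mol. Likewise, in electronic energy in the gas phase, the change from B3LYP-D3(BJ)/def2-SVP to ωB97X-D/def2-TZVP//B3LYP-D3(BJ)/def2-SVP raises the barrier, counted from the reactant at its lowest located minimum, by 6.2 kcal/mol.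

Where does the step lead, once the open chain `FC(F)(F)O/C=C/C=S` is reached? The ring opening has a -4.5 kcal/mol reaction energy in electronic energy between the minima at the two ends of the path at ωB97M-V/def2-TZVP//B3LYP-D3(BJ)/def2-SVP in the gas phase. The same step has a -11.0 kcal/mol reaction energy in electronic energy between the minima at the two ends of the path at B3LYP-D3(BJ)/def2-SVP in the gas phase.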